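`Br[C:3]#[N+:6][O-:7].CO/[CH:9]=[CH:2]\C`

Look at the ring in which everything happens: C3, N6 and O7 of `Br[C:3]#[N+:6][O-:7]`, and C2 and C9 of `CO/[CH:9]=[CH:2]\C`, five reacting atoms in all. C3-C2 forms and O7-C9 forms, and the product `CO[C@@H:9]1[O:7][N:6]=[C:3](Br)[C@@H:2]1C` holds these atoms in one ring. C2-C9, drawn double in the alkene, drops to a single bond, and C3-N6, drawn triple in the nitrile oxide, drops to a double bond. You have one saddle point here. How high is its barrier? And how many answers can that question have?

You need a convention at this point: unless something else is named, an energy here is an electronic energy at ωB97M-V/def2-TZVP on geometries from B3LYP-D3(BJ)/def2-SVP in the gas phase, and a barrier is counted from the separated molecules. On that footing the saddle point stands behind an 8.0 kcal/mol barrier in electronic energy above the separated molecules at ωB97M-V/def2-TZVP//B3LYP-D3(BJ)/def2-SVP in the gas phase.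

Now change the kind of energy, one at a time. What comes with the zero-point energy? You get an 8.8 kcal/mol barrier in electronic energy with zero-point energy above the separated molecules at ωB97M-V/def2-TZVP//B3LYP-D3(BJ)/def2-SVP in the gas phase. The enthalpy comes next, as an 8.0 kcal/mol barrier in enthalpy above the separated molecules at ωB97M-V/def2-TZVP//B3LYP-D3(BJ)/def2-SVP in the gas phase. Then comes the free energy. The free energy of activation is the difference in Gibbs energy between the saddle point and the chosen starting point, with thermal and entropic terms included. For this step the calculation yields a 21.2 kcal/mol barrier in free energy (harmonic, 1 atm) above the separated molecules at ωB97M-V/def2-TZVP//B3LYP-D3(BJ)/def2-SVP in the gas phase. As a shift, going from electronic energy to free energy (harmonic, 1 atm) at B3LYP-D3(BJ)/def2-SVP in the gas phase raises the barrier, counted from the separated molecules, by 13.2 kcal/mol. What if the low modes are handled in the other way? The result is a 20.8 kcal/mol barrier in free energy (low modes after Grimme, 1 atm) above the separated molecules at ωB97M-V/def2-TZVP//B3LYP-D3(BJ)/def2-SVP in the gas phase.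

Keep the geometries and change the level. What does each one give? Side by side, with the saddle point and the minima on both sides kept as optimised at B3LYP-D3(BJ)/def2-SVP, the barrier in electronic energy above the separated molecules in the gas phase comes to 2.0 kcal/mol at B3LYP-D3(BJ)/def2-SVP, 6.0 kcal/mol at M06-2X/6-31G(d), 5.1 kcal/mol at PBE0-D3(BJ)/def2-TZVP, 7.0 kcal/mol at ωB97X-D/def2-SVP and 8.0 kcal/mol at ωB97M-V/def2-TZVP. Against the level of the geometry itself, in electronic energy in the gas phase, the change from B3LYP-D3(BJ)/def2-SVP to PBE0-D3(BJ)/def2-TZVP//B3LYP-D3(BJ)/def2-SVP raises the barrier, counted from the separated molecules, by 3.1 kcal/mol. Likewise, in electronic energy in the gas phase, the change from B3LYP-D3(BJ)/def2-SVP to M06-2X/6-31G(d)//B3LYP-D3(BJ)/def2-SVP raises the barrier, counted from the separated molecules, by 4.0 kcal/mol, and in electronic energy in the gas phase, the change from B3LYP-D3(BJ)/def2-SVP to ωB97X-D/def2-SVP//B3LYP-D3(BJ)/def2-SVP raises the barrier, counted from the separated molecules, by 5.0 kcal/mol.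

And the medium? In the calculation, going from the gas phase to a conductor-like polarizable continuum model of toluene at B3LYP-D3(BJ)/def2-SVP, in electronic energy, raises the barrier, counted from the separated molecules, by 1.1 kcal/mol. With the other model of the same solvent, going from the gas phase to the SMD (solvation model based on density) continuum model of toluene at B3LYP-D3(BJ)/def2-SVP, in electronic energy, moves the barrier, counted from the separated molecules, by 0.9 kcal/mol, which counts as about the same. For the other solvent, going from the gas phase to a conductor-like polarizable continuum model of acetonitrile at B3LYP-D3(BJ)/def2-SVP, in electronic energy, raises the barrier, counted from the separated molecules, by 2.0 kcal/mol.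

One choice remains, the standard state of the free energy. With the harmonic treatment you arrive at a 19.3 kcal/mol barrier in free energy (harmonic, 1 M) above the separated molecules at ωB97M-V/def2-TZVP//B3LYP-D3(BJ)/def2-SVP in the gas phase.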